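Student: When the dimethoxy carbene meets the unsaturated lactone, where along the path does the transition state lie, and do the ring bonds close at one moment or at different moments?

Tutor: Start with what the drawings show. The carbene `C[O:5][C:8][O:6]C` has a carbon, C8, that carries two methoxy groups through O5 and O6 and nothing else. Its partner `O=C1OC[CH:1]=[CH:7]1` is a five-membered lactone with one carbon-carbon double bond in the ring. C7 is bonded directly to the carbonyl carbon. C1 is bonded to the ring methylene group that leads on to the ring oxygen. In the product `C[O:5][C@@:8]1([O:6]C)[C@H:7]2C(=O)OC[C@@H:1]12` C8 is joined to both alkene carbons, so a cyclopropane is fused onto the lactone: C8-C7 forms, C8-C1 forms, and C7-C1 drops to a single bond.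

From the structures alone, a forecaster reasoned that the oxygen lone pairs on O5 and O6 would feed the empty orbital of C8 and make the carbene a nucleophile. The forecaster thought that the double bond would be depleted of electrons by the neighbouring carbonyl group, and that C1 would be the site open to attack, as in a Michael addition. It reasoned that C8 would reach for C1 at the outset, with negative charge on C7 that the carbonyl group could steady, and that C8 would swing across to C7 only afterwards. The forecaster therefore expected a path in two stages through one transition state. The forecaster argued that the barrier should stay low, since the carbene would give up no real bond and the two partners should suit each other electronically. It reasoned that a reaction releasing so much energy should have an early transition state.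

Now walk the path. Two conventions come beforehand: energies are given in electronic energy at B3LYP-D3(BJ)/def2-SVP in the gas phase, unless something else is named, and a barrier is counted from the complex of the two partners, and the bond orders are of Wiberg's kind, in the IAO basis.

Look at the two distances from C8 at the top of the profile: at 38% of the stretch of the path in which the bonds change the electronic energy at B3LYP-D3(BJ)/def2-SVP in the gas phase is 12.8 kcal/mol above the complex of the two partners, with C8-C7 at 2.59 Å (bond order 0.25), C8-C1 at 1.97 Å (0.47). On the location of that saddle point, the blind forecast that the transition state would be early holds: judged by how far the bond changes have come, the transition state is early.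

The climb comes out as a barrier of 12.8 kcal/mol in electronic energy above the complex of the two partners at B3LYP-D3(BJ)/def2-SVP in the gas phase. A single-point energy on the same geometries yields a barrier of 18.2 kcal/mol in electronic energy above the complex of the two partners at ωB97M-V/def2-TZVP//B3LYP-D3(BJ)/def2-SVP in the gas phase. As for the height, the blind forecast of 9.0 kcal/mol for the barrier in electronic energy above the complex of the two partners at B3LYP-D3(BJ)/def2-SVP in the gas phase was 3.8 kcal/mol too low.

Next, watch what remains of the gap between C8 and C7 on the product side: at 74% of the stretch of the path in which the bonds change the electronic energy at B3LYP-D3(BJ)/def2-SVP in the gas phase is 2.5 kcal/mol below the complex of the two partners, with C8-C7 at 2.12 Å (bond order 0.46), C8-C1 at 1.50 Å (0.98).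

That leaves your question about timing. The blind forecast that C8-C1 would change before C8-C7 along the path holds: along the path C8-C1 changes before C8-C7. Regarding the shape of the profile, the forecast that the path would run in two stages does not hold: the path has a single stage.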